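How far along its path does the saddle point of `C[N-:9][N+:6]#[C:1]C(F)(F)F.COC[C:7]#[CH:2]>>COC[c:7]1[c:1](C(F)(F)F)[n:6][n:9](C)[cH:2]1` lie, and where does that place this step among its like?

Two bonds have to be made, C1-C7 and N9-C2, and no bond has to be broken outright. As drawn, from left to right, this step is a 1,3-dipolar cycloaddition of a nitrile imine to an alkyne.

The nitrile imine is `C[N-:9][N+:6]#[C:1]C(F)(F)F`. Its reacting chain runs C1, N6, N9: C1 is joined to N6 by a triple bond, and N6 is joined to N9 by a single bond. N6 carries the formal positive charge and N9 the formal negative charge. C1 bears a trifluoromethyl group, and N9 bears a methyl group and no hydrogen.

The alkyne is `COC[C:7]#[CH:2]`. Its triple bond joins C7 and C2. C2 is the terminal carbon and bears one hydrogen. C7 bears a methoxymethyl group: next to C7 stands a methylene carbon, then the ether oxygen, then a methyl group.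

The two new bonds link the ends of the chain to the two alkyne carbons. C1-C7 forms between the carbon with the trifluoromethyl group and the carbon with the methoxymethyl group. N9-C2 forms between the nitrogen with the methyl group and the terminal carbon. At the saddle point the reacting atoms form a ring of five atoms: C1, N6, N9, C2 and C7.

The product is `COC[c:7]1[c:1](C(F)(F)F)[n:6][n:9](C)[cH:2]1`. Its ring holds two neighbouring nitrogens, N6 and N9, and three carbons, C1, C7 and C2. C1 and C7 stand side by side in that ring and carry the trifluoromethyl group and the methoxymethyl group. C2 stands between C7 and N9 and keeps its hydrogen. N9 keeps its methyl group, and N6 carries no substituent. C1-N6 and C7-C2, drawn triple in the reactants, are ring bonds in the product, and N6-N9 is a ring bond there as well.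

At B3LYP-D3(BJ)/def2-SVP in the gas phase: electronic energies, counted from the complex of the two partners; a bond's progress is the share made of its change in Wiberg bond order between the path's two ends. The step has a barrier of 8.4 kcal/mol and a reaction energy of -112.0 kcal/mol. The saddle point has C1-C7 at 2.37 Å (bond order 0.21) and N9-C2 at 2.43 Å (bond order 0.19). On the mean the two forming bonds have come 15% of their way at the saddle point; the 149 steps of its class computed alike show a median of 15%, eight of ten between 13% and 17%: this step lies inside that span. These steps split at their median reaction energy, -107.9 kcal/mol: the more downhill half has its saddle points at a median of 14%, the other half at 16%: 2 points apart, the more downhill half the less far along, but step by step the tie is weak (a correlation of +0.44 between reaction energy and progress; under +0.50): in this class the two halves do not part clearly; this step is of the more downhill half. Three classes, computed alike and ordered by their median reaction energies, each with that median and, behind it, the median of how far the bonds have come at its saddle points: this step's class, 149 steps: -107.9 kcal/mol, 15%; a propargyl Claisen-type [3,3]-sigmatropic rearrangement to an allene, 120 steps: -24.9 kcal/mol, 38%; a [1,7]-sigmatropic hydrogen shift, 67 steps: -3.7 kcal/mol, 49%. Eight of ten or more of the steps of this step's class keep within 2 points of its median; allow for as much on a next step of the class.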